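Which bonds have to be made and broken in `CC(C)(C)/[C:3](=[N:5]\C)[C:6](C)=[N+:8]=[N-:1]>>CC(C)(C)[c:3]1[n:5](C)[n:1][n:8][c:6]1C`, and what barrier does the step have?

The step drawn here, read from left to right, is a ring closure of an alpha-diazoimine to a 1,2,3-triazole.

One bond is made, N5-N1, and no bond is broken. The new bond joins the two ends of a five-atom chain, N1 of the diazo group and the imine nitrogen N5. N5-C3 and C6-N8 drop to single bonds, and C3-C6 rises to a double bond. In the reactant, C3 is the imine carbon and carries a tert-butyl group, and N5 carries a methyl group. C3 is singly bonded to C6, which carries a second methyl group and the diazo group. In that diazo group, N8 stands next to C6 with a formal positive charge, and N1 at the end has a formal negative charge. The product is a five-membered ring of C3, N5, N1, N8 and C6, drawn with no formal charges.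

The geometries are those optimised in the gas phase, and a solvent model enters by single-point energies on them; the zero of every barrier is the reactant at its lowest located minimum; one level serves throughout, B3LYP-D3(BJ)/def2-SVP, and the energies are electronic. For this step the calculation gives a barrier of 7.8 kcal/mol in a conductor-like polarizable continuum model of acetonitrile and of 8.0 kcal/mol in the SMD (solvation model based on density) continuum model of acetonitrile: a change of +0.2 kcal/mol. Taking the 92 counted steps of the class together, this change of model moves the barrier by -0.6 kcal/mol in the median; -0.7 kcal/mol to -0.4 kcal/mol covers eight of ten steps; this step belongs to those counted and lies above that span. Should a further step of the class come up, its barrier in the conductor-like model of acetonitrile less 0.6 kcal/mol stands for the one in the SMD model of acetonitrile, the margin being 0.2 kcal/mol, the span's greatest distance from the median; the margin is as wide as the shift scatters in the class and says nothing of a model's accuracy. With this step's own numbers the rule reads 7.8 kcal/mol less 0.6 kcal/mol, or 7.2 kcal/mol; computed in the SMD model of acetonitrile, the barrier is 8.0 kcal/mol, and that leaves 0.8 kcal/mol, outside the margin; the barrier in the conductor-like model of acetonitrile, left as it is, lies 0.2 kcal/mol from the value computed in the SMD model of acetonitrile: nearer than the rule's estimate.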